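`C[C:1](=[CH2:9])[C:3](F)=[CH2:2].FC(F)(F)[CH:4]=[O:6]`

Let us start with the ring of six atoms in which the bonds change: C2, C3, C1, C9, O6 and C4, going round the board. The diene `[CH2:9]=[C:1](C)[C:3](=[CH2:2])F` supplies C2, C3, C1 and C9, with the fluorine on C3 and the methyl group on C1, and the aldehyde supplies C4 and O6. We close the ring at two places: C2-C4 forms, and C9-O6 forms. Inside the ring, C3-C1 rises to a double bond. C2-C3 drops to a single bond, C1-C9 drops to a single bond, and C4-O6 drops to a single bond. Here is the whole step for one member: `C[C:1](=[CH2:9])[C:3](F)=[CH2:2].FC(F)(F)[CH:4]=[O:6]>>C[C:1]1=[C:3](F)[CH2:2][C@H:4](C(F)(F)F)[O:6][CH2:9]1`.

Across the six members the diene stays as it is, and the aldehyde changes in one place: the group on C4. That group sits directly on a reacting atom, the carbon that takes up the new bond to C2, and it stays outside the ring. Let us sort the aldehydes as drawn. `[O:6]=[CH:4]C(F)(F)F` carries the trifluoromethyl group, with three fluorines on the atom bound to C4. `C[CH:4]=[O:6]` and `[O:6]=[CH:4]C1CC1` carry the methyl and cyclopropyl groups, built from carbon and hydrogen alone. `COC[CH:4]=[O:6]` carries the methoxymethyl group, with an ether oxygen one carbon away from C4, and `COC(=O)[CH:4]=[O:6]` carries the methoxycarbonyl group, whose atom bound to C4 is itself a carbonyl carbon. `CCC=O`, with its ethyl group, joins the methyl and cyclopropyl members. That gives us two groups of three: three aldehydes with a heteroatom in the group and three without.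

How high is the climb for each member? A word on our energies: the level is ωB97M-V/def2-TZVP//B3LYP-D3(BJ)/def2-SVP in the gas phase and the energies are given in electronic energy, unless something else is named; a barrier is counted from the separated molecules. Each member's transition state is the exo one; the endo paths are not compared here. The calculation arranges the six members, in rising order of the barrier in electronic energy above the separated molecules at ωB97M-V/def2-TZVP//B3LYP-D3(BJ)/def2-SVP in the gas phase: the trifluoromethyl member, 17.0 kcal/mol; the methoxycarbonyl member, 18.6 kcal/mol; the methoxymethyl member, 24.9 kcal/mol; the methyl member, 27.4 kcal/mol, and the ethyl member, 27.6 kcal/mol, about the same; the cyclopropyl member, 29.3 kcal/mol. The series spans a range of 12.3 kcal/mol between the lowest and the highest value of the barrier in electronic energy above the separated molecules at ωB97M-V/def2-TZVP//B3LYP-D3(BJ)/def2-SVP in the gas phase in the series.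

What goes along with the climb from member to member? We take one quantity at a time, and the distance C2-C4 at the saddle point comes up now. The optimised structures line the members up, in rising order of the length of C2-C4 at the transition state: the methoxymethyl member, 1.98 Å; the ethyl member, 2.03 Å, and the cyclopropyl member, 2.04 Å, and the trifluoromethyl member, 2.04 Å, and the methyl member, 2.05 Å, about the same; the methoxycarbonyl member, 2.10 Å. Does this distance go with the barrier?

Among the six members, in five of the nine pairs that differ in both, the lower barrier in electronic energy above the separated molecules at ωB97M-V/def2-TZVP//B3LYP-D3(BJ)/def2-SVP in the gas phase goes with the longer C2-C4 distance at the transition state, in the other four with the shorter: the two do not go one way together; in five further pairs the barrier differs though that distance does not.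

We turn now to the bonds themselves: bond orders are Wiberg bond orders in the IAO basis, at B3LYP-D3(BJ)/def2-SVP. Take the trifluoromethyl member and ask how far each new bond has come. Its saddle point has C2-C4 at 2.04 Å and C9-O6 at 2.13 Å at the transition state of the trifluoromethyl member. In bond order, C2-C4 stands at 47% of its change in bond order, and C9-O6 stands at 30% of its change in bond order. Here C2-C4 is further along than C9-O6 at the transition state of the trifluoromethyl member, and the transition state of the trifluoromethyl member is early.

We put the question again to the methoxymethyl member, the one with the ether oxygen. Its saddle point has C2-C4 at 1.98 Å and C9-O6 at 2.13 Å at the transition state of the methoxymethyl member. In bond order, C2-C4 stands at 50% of its change in bond order, and C9-O6 stands at 31% of its change in bond order. Here C2-C4 is further along than C9-O6 at the transition state of the methoxymethyl member, and the transition state of the methoxymethyl member is central.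

Now we step back from the saddle point to the end of the reaction. Every member ends in a six-membered ring with one oxygen and a double bond between C1 and C3, and the group stands on C4. What does closing that ring bring in energy for each member? The calculation places them, in rising order of the reaction energy in electronic energy between the separate, relaxed molecules of the two sides at ωB97M-V/def2-TZVP//B3LYP-D3(BJ)/def2-SVP in the gas phase: the trifluoromethyl member, -36.0 kcal/mol; the methoxycarbonyl member, -32.6 kcal/mol; the methoxymethyl member, -29.7 kcal/mol; the methyl member, -27.7 kcal/mol, and the ethyl member, -27.4 kcal/mol, about the same; the cyclopropyl member, -25.0 kcal/mol. Does the reaction energy go along with the barrier here?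

Among the six members, in every pair that differs in both, the lower barrier in electronic energy above the separated molecules at ωB97M-V/def2-TZVP//B3LYP-D3(BJ)/def2-SVP in the gas phase goes with the lower reaction energy between the separate, relaxed molecules of the two sides.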